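What can be read off the drawing before any energy is asked for? The reactant `[H]/N=c1\occ[n:3][cH:9]1` is a six-membered ring that holds one oxygen and one nitrogen. C9 carries the hydrogen H9. On one side C9 is bonded to the ring nitrogen N3, which bears no hydrogen of its own; on the other side it is bonded to the ring carbon that carries the exocyclic imine group and is itself joined to the ring oxygen. In the product `[NH-]C1=[C+:9][NH:3]C=CO1` the former H9 sits on N3. C9 is drawn with a positive formal charge and the exocyclic nitrogen with a negative one.

Which bonds have to change, then? C9-H9 breaks and N3-H9 forms, in the same step; C9 and N3 are direct neighbours, so the hydrogen passes from one atom to the adjacent one. The whole step is `[H]/N=c1\occ[n:3][cH:9]1>>[NH-]C1=[C+:9][NH:3]C=CO1`.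

What has to be fixed before a barrier means anything? The convention: the level is B3LYP-D3(BJ)/def2-SVP in the gas phase and the energies are given in electronic energy, unless something else is named; a barrier is counted from the minimum at the reactant end of the path. The saddle point and the minima on both sides were optimised at that level, and every other level enters as a single point on those geometries.

How high is the climb for this hydrogen shift, and what does each level say of it? In the calculation, on the geometries optimised at B3LYP-D3(BJ)/def2-SVP, the saddle point's and those of the minima on both sides, the barrier in electronic energy above the minimum at the reactant end of the path in the gas phase comes to 87.9 kcal/mol at B3LYP-D3(BJ)/def2-SVP, 87.6 kcal/mol at B3LYP/def2-SVP and 86.8 kcal/mol at ωB97M-V/def2-TZVP.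

What do the two ends of the path have between them? At the geometry's own level the answer is a reaction energy of 41.3 kcal/mol in electronic energy between the minima at the two ends of the path at B3LYP-D3(BJ)/def2-SVP in the gas phase. With the dispersion term left out comes a reaction energy of 41.2 kcal/mol in electronic energy between the minima at the two ends of the path at B3LYP/def2-SVP//B3LYP-D3(BJ)/def2-SVP in the gas phase. The third level yields a reaction energy of 39.5 kcal/mol in electronic energy between the minima at the two ends of the path at ωB97M-V/def2-TZVP//B3LYP-D3(BJ)/def2-SVP in the gas phase.

Which way does each change of level take the barrier, and by how much? As for the dispersion term, at B3LYP-D3(BJ)/def2-SVP, in electronic energy, the D3(BJ) dispersion term moves the barrier, counted from the minimum at the reactant end of the path, by 0.3 kcal/mol, which counts as about the same. As for the third level, going from B3LYP-D3(BJ)/def2-SVP to ωB97M-V/def2-TZVP//B3LYP-D3(BJ)/def2-SVP, in electronic energy in the gas phase, lowers the barrier, counted from the minimum at the reactant end of the path, by 1.1 kcal/mol.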